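`C/[CH:4]=[S+:8]/[O-:3].C=CC(=O)[CH:1]=[CH2:9]`

I start with what is drawn. C4 carries a methyl group and is double-bonded to S8. S8 has the positive charge and carries O3, which has the negative charge. On the other molecule, C1 sits right next to the carbonyl carbon, and C9 is a methylene end. A second vinyl group stays on the other side of the carbonyl.

Here is the step: `C/[CH:4]=[S+:8]/[O-:3].C=CC(=O)[CH:1]=[CH2:9]>>C=CC(=O)[C@@H:1]1[O:3][S:8][C@@H:4](C)[CH2:9]1`.

As drawn, from left to right, this step is a 1,3-dipolar cycloaddition of a sulfine (a thiocarbonyl oxide) to an alkene.

C4-C9 forms and O3-C1 forms. C4-S8 drops to a single bond, and so does C9-C1. At the saddle point the reacting atoms make a ring of five, the approach is exo, and the carbonyl group is s-cis to the reacting C9-C1 double bond.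

What would one expect from the structures alone? The forecaster reasoned that C4 should be the nucleophilic end of the dipole. It reasoned that C9 should be the electrophilic position conjugated to the ketone. The forecaster thought the ketone would lower the alkene's empty orbital and pull the reaction along. The forecaster concluded that this match of polarity should ease the barrier.

The end point gets its own reasoning. The forecaster reasoned that a weak carbon-sulfur pi bond and a carbon-carbon pi bond would be traded for two strong sigma bonds. It expected lost conjugation between one vinyl group and the carbonyl to offset part of that gain. It expected a weak sulfur-oxygen single bond to offset another part. The forecaster concluded that the step should run downhill.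

Now I need an energy, so I fix the convention: energies are given in electronic energy at ωB97M-V/def2-TZVP//B3LYP-D3(BJ)/def2-SVP in the gas phase, unless something else is named, and a barrier is counted from the separated molecules.

I commit to the barrier now. The calculation gives a barrier in electronic energy above the separated molecules at ωB97M-V/def2-TZVP//B3LYP-D3(BJ)/def2-SVP in the gas phase that comes to 14.2 kcal/mol.

The blind forecast of 13.0 kcal/mol for the barrier in electronic energy above the separated molecules at ωB97M-V/def2-TZVP//B3LYP-D3(BJ)/def2-SVP in the gas phase was 1.2 kcal/mol too low, which counts as a hit.

Next, the zero. A second zero brings a barrier in electronic energy above the complex of the two partners at ωB97M-V/def2-TZVP//B3LYP-D3(BJ)/def2-SVP in the gas phase that comes to 20.8 kcal/mol.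

I make the same comparison once more at the level of the geometries.

Counted from the complex of the two partners the barrier in electronic energy at B3LYP-D3(BJ)/def2-SVP in the gas phase is 10.1 kcal/mol higher than counted from the separated molecules. Keep basis-set superposition in mind: with a double-zeta basis, partners that sit close use each other's basis functions, so the complex and the saddle point both come out a few kcal/mol too low relative to the separated molecules.

Now I hold the geometries still and change the method.

Side by side, the barrier in electronic energy above the separated molecules in the gas phase, always with the saddle point and the minima on both sides as optimised at B3LYP-D3(BJ)/def2-SVP, comes to 2.7 kcal/mol at B3LYP-D3(BJ)/def2-SVP, 10.7 kcal/mol at B3LYP-D3(BJ)/def2-TZVP, 8.0 kcal/mol at ωB97X-D/def2-SVP and 14.2 kcal/mol at ωB97M-V/def2-TZVP.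

I take each shift in turn against the geometry's own level.

Going from B3LYP-D3(BJ)/def2-SVP to B3LYP-D3(BJ)/def2-TZVP//B3LYP-D3(BJ)/def2-SVP, in electronic energy in the gas phase, raises the barrier, counted from the separated molecules, by 8.0 kcal/mol.

Going from B3LYP-D3(BJ)/def2-SVP to ωB97X-D/def2-SVP//B3LYP-D3(BJ)/def2-SVP, in electronic energy in the gas phase, raises the barrier, counted from the separated molecules, by 5.3 kcal/mol.

That leaves where the step leads.

The path ends with a reaction energy in electronic energy between the minima at the two ends of the path at B3LYP-D3(BJ)/def2-SVP in the gas phase that comes to -35.0 kcal/mol.

The same span shows a reaction energy in electronic energy between the minima at the two ends of the path at ωB97M-V/def2-TZVP//B3LYP-D3(BJ)/def2-SVP in the gas phase that comes to -29.6 kcal/mol.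

The two sides give a reaction energy in electronic energy between the separate, relaxed molecules of the two sides at ωB97M-V/def2-TZVP//B3LYP-D3(BJ)/def2-SVP in the gas phase that comes to -36.2 kcal/mol.

The blind forecast of -27.0 kcal/mol for the reaction energy in electronic energy between the separate, relaxed molecules of the two sides at ωB97M-V/def2-TZVP//B3LYP-D3(BJ)/def2-SVP in the gas phase was 9.2 kcal/mol too high.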